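Notes for later, one step only.

Reactant end, nothing changed yet. On one side sits the nitrile oxide `C=C[C:5]#[N+:8][O-:7]`: a vinyl group on C5, C5 triply bonded to N8, and N8 carrying O7, with a formal plus on N8 and a formal minus on O7. On the other side sits `COC(=O)[C:3]1=[CH:9]CCC1=O`: a five-membered carbocycle with a ketone in the ring, a ring double bond C3-C9, and the methyl ester group on C3. C9 carries one hydrogen, and C3 is the ring carbon next to the ketone carbon.

The step drawn here, read from left to right, is a 1,3-dipolar cycloaddition of a nitrile oxide to an alkene.

The product as drawn is `C=C[C:5]1=[N:8][O:7][C@@H:9]2CCC(=O)[C@:3]12C(=O)OC`. Reading across the arrow, C5-C3 forms and O7-C9 forms, so two new bonds join the partners. C3-C9 drops to a single bond. C5-N8 is drawn triple on the left and double on the right. N8-O7 is drawn single on both sides, and the formal charges on N8 and O7 are gone from the drawing. The atoms C5, N8, O7, C9 and C3 make up a new five-membered ring, which shares C3-C9 with the carbocycle. C3 now has four carbon neighbours: C5, C9, the ketone carbon and the ester carbon.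

Open questions. Where on the path does the transition state lie? How high is the barrier? Do C5-C3 and O7-C9 change together or one after the other?

Two conventions to pin down here. The level is B3LYP-D3(BJ)/def2-SVP in the gas phase and the energies are given in electronic energy, unless something else is named; a barrier is counted from the complex of the two partners. Also, the bond orders are of Wiberg's kind, in the IAO basis and the charges are IAO charges.

Now along the path from the reactant end. The things to look at are the gaps between the atoms of the two new bonds, C5 to C3 and O7 to C9, and the bond orders across those gaps. For these atoms, at 4% of the stretch of the path in which the bonds change the electronic energy at B3LYP-D3(BJ)/def2-SVP in the gas phase is 7.2 kcal/mol above the complex of the two partners, with C5-C3 at 2.64 Å (bond order 0.03), O7-C9 at 2.46 Å (0.08).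

Next stop, the top of the climb. The transition state comes at 41% of the stretch of the path in which the bonds change. Its height in the calculation is a barrier in electronic energy above the complex of the two partners at B3LYP-D3(BJ)/def2-SVP in the gas phase that comes to 15.3 kcal/mol. Right beside it stands a barrier in electronic energy above the complex of the two partners at ωB97M-V/def2-TZVP//B3LYP-D3(BJ)/def2-SVP in the gas phase that comes to 17.1 kcal/mol. Judged by how far the bond changes have come, the transition state is early.

Then the question about the two new bonds: do they take turns? Along the path O7-C9 and C5-C3 change together. Along the path the bonds change in one stage. And where along the path does each one reach the midpoint of its change? O7-C9 is half changed at 53% of the stretch of the path in which the bonds change, and C5-C3 is half changed at 57% of that stretch.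

Past the saddle point, look once more at the same two gaps and their bond orders. At 51% of the stretch of the path in which the bonds change the electronic energy at B3LYP-D3(BJ)/def2-SVP in the gas phase is 14.1 kcal/mol above the complex of the two partners, with C5-C3 at 2.12 Å (bond order 0.39), O7-C9 at 2.01 Å (0.43). The point at 51% of that stretch is not the path's end: its energy stands 41.2 kcal/mol above the minimum at the product end of the path. The step as a whole carries a reaction energy of -27.1 kcal/mol in electronic energy between the minima at the two ends of the path at B3LYP-D3(BJ)/def2-SVP in the gas phase. With the geometries unchanged, a better level, ωB97M-V/def2-TZVP, gives this step a reaction energy of -35.9 kcal/mol.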